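Where exactly does the hydrogen stand at the top of the path in this step? Start with the drawing, and keep your eye on the labels: `C[Si:3]Cl.CC(C)(C)[SiH:2](C)C>>CC(C)(C)[Si:2](C)(C)[Si@@H:3](C)Cl`. As drawn, from left to right, this step is an insertion of a silylene into the Si-H bond of a hydrosilane. The silylene in this step bears a chlorine atom on its silicon. Before you go on, get the two molecules straight: partner A is `C[Si:3]Cl`, which bears Si3, and partner B is `C[SiH:2](C)C(C)(C)C`, which bears Si2 and H2.

Now read the structures. Si3 carries a methyl group and a chlorine atom, and in the product it carries four groups. Si2 carries two methyl groups, a tert-butyl group and H2. Set the two sides of the drawing against each other and you can list the changes yourself: Si3-Si2 forms, Si3-H2 forms, Si2-H2 breaks. Two bonds form and one breaks, in the same step. Si2 keeps its three carbon groups, and Si3 keeps its methyl group and its chlorine atom. H2 is the one atom that changes its silicon.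

One convention before the questions: by bond order is meant the Wiberg bond order in the IAO basis, by charge the IAO charge. Which partner gives electrons, and to which? How long are the three bonds at the saddle point? How far has each one come?

Take the electrons first, and look at the frontier orbitals. Here the level is B3LYP-D3(BJ)/def2-SVP in the gas phase, energies are told in enthalpy and a barrier is measured from the separated molecules, save where something else is named. In the calculation, the gap from the HOMO of partner A to the LUMO of partner B, 7.6 eV, is larger than the gap from the HOMO of partner B to the LUMO of partner A, 4.6 eV. Now the charge itself: partner B has given up 0.18 e of charge at the transition state, and partner A has taken up 0.18 e of charge at the transition state.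

Next, the top of the path. What do the three bonds look like there? The optimised structure has 2.46 Å for Si3-Si2 and 1.66 Å for Si3-H2 and 1.76 Å for Si2-H2 at the transition state. What are those lengths to be set against? The breaking bond begins from Si2-H2 measuring 1.55 Å at the reactant end of the path. On the other side of the path stand Si3-H2 measuring 1.50 Å at the product end of the path and Si3-Si2 measuring 2.35 Å. So, back to the opening question: where is the hydrogen? Si3-H2 at the transition state, 1.66 Å, is shorter than Si2-H2, 1.76 Å.

How far has each bond come? Si3-Si2 stands at 55% of its change in bond order at the transition state, Si3-H2 stands at 51% of its change in bond order, and Si2-H2 stands at 48% of its change in bond order. On average the three forming and breaking bonds stand at 51% of their change in bond order. Where between reactant and product does that put you? The saddle point is central, and along the path the bonds change in one stage.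

Only now do you ask how high the climb is. Take the complex as your reference first: the calculation gives a 12.5 kcal/mol barrier above the complex of the two partners, in enthalpy at B3LYP-D3(BJ)/def2-SVP in the gas phase. From the separated molecules you have a 0.6 kcal/mol barrier above the separated molecules, in enthalpy at B3LYP-D3(BJ)/def2-SVP in the gas phase. The depth of the complex is no sharp number here: in a double-zeta basis close partners borrow each other's basis functions, and that lowers both the complex and the transition state by a few kcal/mol against the separated molecules. And where does the step end? The computed answer is a reaction energy of -45.0 kcal/mol between the separate, relaxed molecules of the two sides, in enthalpy at B3LYP-D3(BJ)/def2-SVP in the gas phase.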